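The ring of atoms in which the bonds change can be read from the labels of the reaction as drawn, `c1csc([C:1]#[N+:8][O-:5])c1.Cl[CH:3]=[CH2:2]>>Cl[C@@H:3]1[C:1](c2cccs2)=[N:8][O:5][CH2:2]1`. On the left, C1 carries the thiophene ring and is joined to N8, and N8 is joined to O5. In the alkene, C3 bears the chlorine and C2 is the methylene end. At the saddle point the reacting atoms C1, N8, O5, C2 and C3 form a ring of five atoms. Two new bonds, C1-C3 and O5-C2, close the ring of the product. C3-C2 drops to a single bond. C1-N8 is drawn as a triple bond on the left and as a double bond on the right. The step drawn here, read from left to right, is a 1,3-dipolar cycloaddition of a nitrile oxide to an alkene.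

The saddle point of this step and the minima on both sides were optimised at B3LYP-D3(BJ)/def2-SVP, and every other level in this discussion is a single point on those geometries. What remains open concerns this one saddle point. What does each of the other levels do to the barrier? How high does the barrier stand at each of them? And what reaction energy belongs to each? Unless the sentence names something else, read every energy as electronic energy at B3LYP-D3(BJ)/def2-SVP in the gas phase and every barrier as measured from the separated molecules.

Begin with the geometry's own level, whose dispersion term can be taken apart: at B3LYP-D3(BJ)/def2-SVP, in electronic energy, the D3(BJ) dispersion term lowers the barrier, counted from the separated molecules, by 7.2 kcal/mol. Keeping the basis set and changing the functional, from B3LYP-D3(BJ)/def2-SVP to PBE0-D3(BJ)/def2-SVP//B3LYP-D3(BJ)/def2-SVP the barrier, counted from the separated molecules, moves by 0.4 kcal/mol: the two values count as about the same; both barriers are in electronic energy in the gas phase. A third functional on that basis set brings the next shift: from B3LYP-D3(BJ)/def2-SVP to ωB97X-D/def2-SVP//B3LYP-D3(BJ)/def2-SVP the barrier, counted from the separated molecules, rises by 4.4 kcal/mol; both barriers are in electronic energy in the gas phase. With that functional and another basis set, from B3LYP-D3(BJ)/def2-SVP to ωB97X-D/6-311+G(d,p)//B3LYP-D3(BJ)/def2-SVP the barrier, counted from the separated molecules, rises by 5.4 kcal/mol; both barriers are in electronic energy in the gas phase. The remaining level differs in functional and basis set alike, and from B3LYP-D3(BJ)/def2-SVP to M06-2X/6-31G(d)//B3LYP-D3(BJ)/def2-SVP the barrier, counted from the separated molecules, rises by 4.0 kcal/mol; both barriers are in electronic energy in the gas phase.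

Now the barriers themselves, in the same order of levels. The point of reference is a barrier that comes to 10.2 kcal/mol above the separated molecules, in electronic energy at B3LYP-D3(BJ)/def2-SVP in the gas phase. Leaving out the dispersion term, the calculation has a barrier that comes to 17.4 kcal/mol above the separated molecules, in electronic energy at B3LYP/def2-SVP//B3LYP-D3(BJ)/def2-SVP in the gas phase. The second functional on this basis set yields a barrier that comes to 10.6 kcal/mol above the separated molecules, in electronic energy at PBE0-D3(BJ)/def2-SVP//B3LYP-D3(BJ)/def2-SVP in the gas phase. The third yields a barrier that comes to 14.6 kcal/mol above the separated molecules, in electronic energy at ωB97X-D/def2-SVP//B3LYP-D3(BJ)/def2-SVP in the gas phase. Its partner on the other basis set shows a barrier that comes to 15.6 kcal/mol above the separated molecules, in electronic energy at ωB97X-D/6-311+G(d,p)//B3LYP-D3(BJ)/def2-SVP in the gas phase. The list of barriers closes with a barrier that comes to 14.2 kcal/mol above the separated molecules, in electronic energy at M06-2X/6-31G(d)//B3LYP-D3(BJ)/def2-SVP in the gas phase.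

The two ends of the step have their own numbers, taken in that order once more. The point of reference here is a reaction energy that comes to -43.0 kcal/mol between the separate, relaxed molecules of the two sides, in electronic energy at B3LYP-D3(BJ)/def2-SVP in the gas phase. Leaving out the dispersion term, the step shows a reaction energy that comes to -36.2 kcal/mol between the separate, relaxed molecules of the two sides, in electronic energy at B3LYP/def2-SVP//B3LYP-D3(BJ)/def2-SVP in the gas phase. The second functional on this basis set yields a reaction energy that comes to -49.1 kcal/mol between the separate, relaxed molecules of the two sides, in electronic energy at PBE0-D3(BJ)/def2-SVP//B3LYP-D3(BJ)/def2-SVP in the gas phase. The third yields a reaction energy that comes to -48.4 kcal/mol between the separate, relaxed molecules of the two sides, in electronic energy at ωB97X-D/def2-SVP//B3LYP-D3(BJ)/def2-SVP in the gas phase. Its partner on the other basis set shows a reaction energy that comes to -46.5 kcal/mol between the separate, relaxed molecules of the two sides, in electronic energy at ωB97X-D/6-311+G(d,p)//B3LYP-D3(BJ)/def2-SVP in the gas phase. The remaining level closes the list with a reaction energy that comes to -52.5 kcal/mol between the separate, relaxed molecules of the two sides, in electronic energy at M06-2X/6-31G(d)//B3LYP-D3(BJ)/def2-SVP in the gas phase.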